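I start with what the forecaster could see. It had the drawn structures, the list of bonds that change, the level and the medium. It had no number from the calculation. I put myself in the same seat and read the drawing.

The reactant is `CC(O)C(C)(C)N=O`. With labels it reads `C[C:7](C)([N:1]=O)[CH:6](O)[CH3:9]`. C7 is the quaternary carbon. It carries two methyl groups, the nitroso nitrogen N1 and the neighbour C6. C6 carries the hydroxyl group, one hydrogen and the methyl carbon C9. The products are `C[C:7](C)=[CH:6]O` and `[CH3:9][N:1]=O`. I go through the bonds. C9-N1 forms. C6-C9 breaks. C7-N1 breaks. C7-C6 rises to a double bond. The methyl group leaves the alcohol carbon and ends on nitrogen. The nitrogen lets go of the quaternary carbon. The reacting atoms C9, C6, C7 and N1 close a ring of four atoms at the transition state.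

Now the forecast. The forecaster reasoned that moving a saturated carbon across a ring this small would be intrinsically difficult. It pictured the methyl group bound partly to both of its partners in a strongly bent arrangement, and it thought that the orbital overlap there would be poor. The forecaster thought the hydroxyl group and the two methyl groups would help somewhat, but it judged that they could not make up for the cost of the small ring. It expected the bond from nitrogen to the quaternary carbon to stretch relatively easily, and it expected the methyl transfer to be the costly part. From this it expected a barrier of the kind seen in thermally forbidden four-centre rearrangements. The forecaster assumed a roughly synchronous transfer, so it expected the two bonds at nitrogen to be long and about equally developed at the transition state. With both partial bonds alike, the transition state should sit in the middle of the path.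

I turn to the calculation, geometry first. I take the new bond to nitrogen. The optimised saddle point has C9-N1 measuring 2.04 Å at the transition state. For this distance, the forecast of 2.20 Å for C9-N1 is 0.16 Å longer than the calculated value. Then the bond that nitrogen gives up. I note its starting value, C7-N1 measuring 1.52 Å at the reactant end of the path. At the saddle point I find C7-N1 measuring 1.70 Å at the transition state. The forecast of 2.15 Å for C7-N1 is 0.45 Å longer than the calculated value. The third bond of the ring is the one that releases the methyl group, and the same structure shows C6-C9 measuring 2.26 Å. The vibrational analysis yields a single imaginary frequency of 502i cm-1.

Next the energy. I need a convention before I name any: barriers are counted from the minimum at the reactant end of the path; unless something else is named they are given in electronic energy, in the gas phase, at ωB97M-V/def2-TZVP//B3LYP-D3(BJ)/def2-SVP. The climb comes out as a 69.4 kcal/mol barrier in electronic energy above the minimum at the reactant end of the path at ωB97M-V/def2-TZVP//B3LYP-D3(BJ)/def2-SVP in the gas phase. On the height, the blind forecast of 68.0 kcal/mol for the barrier in electronic energy above the minimum at the reactant end of the path at ωB97M-V/def2-TZVP//B3LYP-D3(BJ)/def2-SVP in the gas phase lies 1.4 kcal/mol under the calculated value and counts as a hit. Across the whole step the calculation gives a 20.4 kcal/mol reaction energy in electronic energy between the minima at the two ends of the path at ωB97M-V/def2-TZVP//B3LYP-D3(BJ)/def2-SVP in the gas phase.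

What remains is how far each bond has come at the top. One definition is due: by bond order is meant the Wiberg bond order in the IAO basis, by charge the IAO charge, at B3LYP-D3(BJ)/def2-SVP. I go bond by bond. C6-C9 stands at 66% of its change in bond order at the transition state. C9-N1 stands at 45% of its change in bond order. C7-N1 stands at 28% of its change in bond order. Set side by side, at the transition state, C7-N1 is less advanced than C6-C9, and at the transition state, C7-N1 is less advanced than C9-N1. The transfer is thus less synchronous, and the two bonds at nitrogen less equally developed, than the forecaster expected. On average the three forming and breaking bonds stand at 46% of their change in bond order at the transition state. Regarding where that puts the saddle point along the path, the blind forecast that the transition state would be central holds: this is a central transition state.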